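`C[S@:6](=[O:7])[CH2:3][CH2:9]CCl`

Which of the bonds H9-O7, H9-C9, C3-S6 and C9-C3 are made, which are broken, and which change in order in `C[S@:6](=[O:7])[CH2:3][CH2:9]CCl>>C[S:6][OH:7].ClC[CH:9]=[CH2:3]`? The step drawn here, read from left to right, is a sulfoxide syn elimination.

H9-O7 forms, H9-C9 breaks, C3-S6 breaks, and C9-C3 rises to a double bond, while S6-O7 drops to a single bond. The reactant `C[S@:6](=[O:7])[CH2:3][CH2:9]CCl` is one open-chain sulfoxide with no formal charge drawn on any atom. Sulfur S6 is a stereocentre as drawn: it bears a methyl group, the doubly bonded oxygen O7 and the carbon C3. C3 is a methylene group bonded to S6 and to C9. C9 is a second methylene group: it bears C3, H9, one further hydrogen and a chloromethyl group. Read along the chain, the reacting atoms are O7, S6, C3, C9 and H9, in that order. O7 and H9 stand at the two ends of that run of atoms, and the new bond H9-O7 joins those ends. The methyl group on S6 keeps its bond to sulfur, and the carbon-chlorine bond stands unchanged on both sides of the arrow.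

One molecule on the left gives two on the right. The first is `C[S:6][OH:7]`, methanesulfenic acid: S6 now bears the methyl group and O7, and O7 bears the former H9. The second is `[CH2:3]=[CH:9]CCl`, allyl chloride: C3 is now a terminal methylene end, and C9 bears one hydrogen and the chloromethyl group.

Both barriers count from the reactant at its lowest located minimum, at B3LYP-D3(BJ)/def2-SVP in the gas phase, with geometries and harmonic frequencies of that level; in this class one molecule passes through the saddle point. Vibrations keep half a quantum each even at absolute zero: the zero-point energy; its change on the way to the saddle point goes into the barrier. This reaction's barrier: 24.4 kcal/mol in electronic energy, 20.2 kcal/mol with zero-point energy; the correction is -4.2 kcal/mol. 66 reactions counted for the class: a median correction of -4.0 kcal/mol, four in five between -4.3 kcal/mol and -3.6 kcal/mol. For a further reaction of the class: its electronic barrier less 4.0 kcal/mol, margin 0.4 kcal/mol: enough in at least four of five counted reactions. For this reaction the median correction gives 20.4 kcal/mol, the computed barrier 20.2 kcal/mol: a gap of 0.2 kcal/mol, inside the margin. B3LYP-D3(BJ)/def2-SVP puts this step's electronic barrier too low: on the same geometries ωB97M-V/def2-TZVP gives 35.8 kcal/mol.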